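Start at the reactant end of the path, with the two molecules as they are drawn: `[CH:9]#[N+:5][S-:7].CC(=O)[C:8]1=[CH:1]CCCC1>>CC(=O)[C@@:8]12CCCC[C@@H:1]1[CH:9]=[N:5][S:7]2`. The step drawn here, read from left to right, is a 1,3-dipolar cycloaddition of a nitrile sulfide to an alkene.

The left-hand partner is a chain of three heavy atoms: C9 carries one hydrogen and is triple bonded to N5, and N5 is joined to S7. N5 has a formal plus charge and S7 a formal minus charge. The other partner is a six-membered carbon ring with one double bond, C1-C8. C1 carries one hydrogen, and C8 carries the acetyl group.

Two bonds form, C9-C1 and S7-C8. Reading the right-hand side, a five-membered ring closes through C9, N5, S7, C8 and C1, and it shares the C1-C8 edge with the six-membered ring. C1-C8 drops to a single bond. C9-N5, drawn triple on the left, is drawn double on the right. The acetyl group stays on C8, and C1 and C8 are stereocentres in the product as drawn. What the drawing leaves open is where the transition state lies on the path and what the climb to it costs.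

For the numbers that come, the level is B3LYP-D3(BJ)/def2-SVP in the gas phase and the energies are given in electronic energy, unless something else is named; a barrier is counted from the complex of the two partners. Bond orders are Wiberg bond orders in the IAO basis.

The atoms to watch are C9 and C1 on one side, S7 and C8 on the other. At 1% of the stretch of the path in which the bonds change the electronic energy at B3LYP-D3(BJ)/def2-SVP in the gas phase is 10.0 kcal/mol above the complex of the two partners, with C9-C1 at 2.55 Å (bond order 0.07), S7-C8 at 3.07 Å (0.04).

Where does the transition state lie? The transition state comes at 25% of the stretch of the path in which the bonds change.

How high does it stand? The reaction has to pass a 14.7 kcal/mol barrier in electronic energy above the complex of the two partners at B3LYP-D3(BJ)/def2-SVP in the gas phase. Beside that number stands a 17.6 kcal/mol barrier in electronic energy above the complex of the two partners at ωB97M-V/def2-TZVP//B3LYP-D3(BJ)/def2-SVP in the gas phase.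

The transition state is s-cis: the non-reacting carbonyl group on C8 has its oxygen on the same side of its bond to C8 as the double bond C1-C8.

How much of the change in the two forming bonds has been made at that point? The two forming bonds have made 26% of their change in bond order at the transition state, on average: by that measure (under 40% early, over 60% late) it is early; where it lies on the way, in per cent of the stretch, is another measure. The path has a single stage.

On the product side of the transition state, C9-C1 and S7-C8 are the bonds to look at again. At 75% of the stretch of the path in which the bonds change the electronic energy at B3LYP-D3(BJ)/def2-SVP in the gas phase is 9.4 kcal/mol below the complex of the two partners, with C9-C1 at 1.55 Å (bond order 0.94), S7-C8 at 2.42 Å (0.64). The point at 75% of that stretch is not the path's end: its energy stands 22.4 kcal/mol above the minimum at the product end of the path. The path as a whole has a reaction energy in electronic energy between the minima at the two ends of the path at B3LYP-D3(BJ)/def2-SVP in the gas phase that comes to -31.8 kcal/mol. On the same geometries the more reliable ωB97M-V/def2-TZVP gives this step a reaction energy of -41.7 kcal/mol.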